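The forecaster could see two drawn structures, the list of bonds that change, and the names of the level and the medium. It could see no energy, no length and no bond order from the calculation. The reactant is `C/[N:4]=[CH:3]\[C:6](=O)[OH:2]` and the product is `C[N:4]([OH:2])[CH:3]=[C:6]=O`.

What do the drawings alone say? The hydroxyl oxygen O2 sits on the carboxyl carbon C6 in the reactant and on the nitrogen N4 in the product. C6-O2 breaks and O2-N4 forms. Between the two ends lies the methine carbon C3. C3-N4 drops to a single bond, and C6-C3 rises to a double bond. The reacting atoms O2, C6, C3 and N4 close a ring of four atoms at the transition state.

How high did the climb look from there? The forecaster reasoned that an oxygen moving across three atoms could not keep good overlap with both ends at once. It thought that the small ring and the placing of the oxygen lone pairs would make things worse. The forecaster argued that a conjugated acid would be given up for a ketene and a weak oxygen-nitrogen bond, so that the step should cost much energy. A very high barrier was therefore expected.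

Where on the way should the saddle point lie? The forecaster inferred from the costly step that the transition state would look like the product. It pictured C6-O2 as stretched past its normal length and close to broken. O2-N4 was expected to be fairly well made yet still longer than in the product.

Now to the calculation, beginning with the geometry. The bond that gives way starts with C6-O2 measuring 1.35 Å at the reactant end of the path. At the saddle point the optimised structure has C6-O2 measuring 1.89 Å at the transition state. On that distance, the forecast of 1.90 Å for C6-O2 was 0.01 Å too long, which counts as a hit.

What of the new bond? The same structure shows O2-N4 measuring 1.90 Å. The forecast of 1.72 Å for O2-N4 was 0.18 Å too short. When the path is finished, the product has O2-N4 measuring 1.43 Å at the product end of the path.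

How do the two bonds of the carbon and nitrogen backbone stand at the saddle point? A convention comes in here: by bond order is meant the Wiberg bond order in the IAO basis, by charge the IAO charge, at B3LYP-D3(BJ)/def2-SVP. The backbone shows a C3-N4 bond order of 1.32 at the transition state and a C6-C3 bond order of 1.36. The migrating oxygen keeps a C6-O2 bond order of 0.44 and has an O2-N4 bond order of 0.52.

How does the charge on the travelling oxygen and on its two partners change? The calculation starts with O2 with a charge of -0.45 e at the reactant end of the path, N4 with a charge of -0.22 e and C6 with a charge of 0.48 e. The saddle point has O2 with a charge of -0.53 e at the transition state, N4 with a charge of -0.07 e and C6 with a charge of 0.44 e.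

What does the step cost? For all that comes next, energies are given in electronic energy at ωB97M-V/def2-TZVP//B3LYP-D3(BJ)/def2-SVP in the gas phase, unless something else is named, and a barrier is counted from the minimum at the reactant end of the path. From end to end the computed path has a reaction energy of 54.5 kcal/mol in electronic energy between the minima at the two ends of the path at ωB97M-V/def2-TZVP//B3LYP-D3(BJ)/def2-SVP in the gas phase. Other functionals were tried on the same geometries, which give an 87.2 kcal/mol barrier in electronic energy above the minimum at the reactant end of the path at B3LYP-D3(BJ)/def2-SVP in the gas phase. A second one yields a 95.7 kcal/mol barrier in electronic energy above the minimum at the reactant end of the path at M06-2X/def2-TZVP//B3LYP-D3(BJ)/def2-SVP in the gas phase. The reference treatment arrives at a 90.8 kcal/mol barrier in electronic energy above the minimum at the reactant end of the path at ωB97M-V/def2-TZVP//B3LYP-D3(BJ)/def2-SVP in the gas phase. Regarding the height, the blind forecast of 70.0 kcal/mol for the barrier in electronic energy above the minimum at the reactant end of the path at ωB97M-V/def2-TZVP//B3LYP-D3(BJ)/def2-SVP in the gas phase was 20.8 kcal/mol too low.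

How far along does the saddle point sit? In the calculation along the path the bonds change in one stage. Bond by bond, O2-N4 has covered 53% of the way to its product bond order at the transition state, and C6-O2 has covered 60% of the way to its product bond order. Over both, the two forming and breaking bonds have made 56% of their change in bond order on average. As to the position, the blind forecast that the transition state would be late does not hold: the transition state is central.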